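`CC(C)C[N+:6]([B-:3](Cl)(Cl)[CH2:4][CH:8]=[CH2:9])=[CH2:5]>>CC(C)C[N:6]([B:3](Cl)Cl)[CH2:5][CH2:9][CH:8]=[CH2:4]`

`CC(C)(C)[N+:6]([B-:3](Cl)(Cl)[CH2:4][CH:8]=[CH2:9])=[CH2:5]>>CC(C)(C)[N:6]([B:3](Cl)Cl)[CH2:5][CH2:9][CH:8]=[CH2:4]`

Each of the two reactions drawn here, read from left to right, is a transfer of the allyl group from boron to the imine carbon within the adduct of an allylborane with an imine, over a ring of six, giving an aminoborane.

The two structures differ at one place, the group on N6: the isobutyl member has an isobutyl group there, joined through a methylene carbon, and the tert-butyl member has a tert-butyl group, joined through a carbon that bears three methyl groups. The rest of the drawing is common to both. Each reactant has N6 with a formal positive charge and a double bond to the methylene carbon C5. N6 is also bonded to B3, which has a formal negative charge and holds two chlorine atoms and the allyl chain: C4 is bonded to boron, and C8 links it to the terminal carbon C9 through the C9-C8 double bond. In both reactions C9-C5 forms and C4-B3 breaks. C9-C8 drops to a single bond, C8-C4 rises to a double bond, and N6-C5 drops to a single bond. The changed group stands on N6, which is next to both C5, the atom that gains a carbon, and B3, the atom that loses one. Each product is neutral: N6 holds the changed group, B3 with its two chlorine atoms, and C5, which starts a four-carbon chain running through C9 and C8 to the terminal methylene carbon C4.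

A barrier means, for both members, the height above the reactant at its lowest located minimum; both kinds of energy are computed on one set of geometries, optimised at B3LYP-D3(BJ)/def2-SVP, with the harmonic frequencies from there; the barriers are given at B3LYP-D3(BJ)/def2-SVP, in the gas phase, all of them; a gap is called only where it is larger than 1.0 kcal/mol; to get the zero-point-corrected energy, the harmonic vibrations' zero-point energy is added to the electronic energy. The barriers in electronic energy are 6.0 kcal/mol for the isobutyl member and 7.9 kcal/mol for the tert-butyl member; the isobutyl member's is the lower by 1.9 kcal/mol. In the zero-point-corrected energy, the isobutyl member has a barrier of 6.3 kcal/mol and the tert-butyl member one of 8.4 kcal/mol; the gap is 2.1 kcal/mol, and the lower barrier is the isobutyl member's. The isobutyl member's barrier moves by +0.3 kcal/mol from electronic energy to the zero-point-corrected energy, the tert-butyl member's by +0.5 kcal/mol; taken as the tert-butyl member's barrier less the isobutyl member's, the gap is +1.9 kcal/mol in electronic energy and +2.1 kcal/mol in the zero-point-corrected energy, a move of 0.2 kcal/mol. Across 101 counted pairs of 97 reactions in this class, a gap moves by 0.1 kcal/mol in the median where a barrier moves by 0.3 kcal/mol (sizes alone), and by 0.2 kcal/mol or less in eight pairs of ten; counted over the 71 pairs whose gap is called in electronic energy: the same order in the zero-point-corrected energy in 69, the other order in none, too close to call in 2; the count takes in this pair too. Should a further pair of this class come up, the gap in electronic energy stands for the gap in the zero-point-corrected energy, give or take 0.2 kcal/mol in eight cases of ten; against a gap's 0.1 kcal/mol, a barrier's own median move is 0.3 kcal/mol: twice as much or more; the 0.2 kcal/mol comes from the spread of the gaps' moves and says nothing of the error of the harmonic treatment. With 0.2 kcal/mol, the move of this pair's gap lies within the allowance of 0.2 kcal/mol; the isobutyl member has the lower barrier in electronic energy and in the zero-point-corrected energy alike: the order holds.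

How often such an estimate holds was counted on some computed cases of the class; for further cases it may hold less often.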